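The forecaster had the two drawn structures, the list of bonds that change, and the question. It had no geometry and no energy. The reactant is `C[C:3]([S:5][CH2:7][CH:9]=[CH2:6])=[CH2:8]`, in which S5 is bonded on one side to C3 and on the other to C7. C3 carries a methyl group and a double bond to C8. C7 is joined to C9, and C9 has a double bond to C6. The product is `C[C:3](=[S:5])[CH2:8][CH2:6][CH:9]=[CH2:7]`.

What has to happen can be read off these two drawings. C8-C6 forms. S5-C7 breaks. C3-S5 rises to a double bond, and so does C7-C9. C8-C3 drops to a single bond, and so does C9-C6. The six reacting atoms close a ring of six at the transition state, and its shape is a chair.

How high would the barrier be? The forecaster reasoned that the methyl group on C3 should bring the barrier down slightly. It thought that this group would stabilise positive character growing on C3 as the bond from sulfur to C7 lengthens. The forecaster argued that sulfur, larger than oxygen and easier to polarise, would bind C7 through a long and weak bond, so that the barrier should lie somewhat below that of the oxygen analogue.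

How long would the two bonds be at the saddle point? From the same weak bond the forecaster expected S5-C7 to be considerably stretched there. For C8-C6 it guessed a distance as well, and it expected the making and the breaking to be roughly balanced.

Where on the path would the saddle point lie? The forecaster judged the new double bond between carbon and sulfur to be a weak pi bond, so that the reaction should release only a small amount of energy. It concluded that this would push the transition state toward the middle of the path.

Now the geometry. The optimised saddle point shows a C8-C6 distance of 2.14 Å at the transition state, against a C8-C6 distance of 1.55 Å at the product end of the path. For this new bond, the blind forecast of 2.25 Å for C8-C6 at the transition state was 0.11 Å too long, which counts as a hit.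

The bond from sulfur comes next. It starts with an S5-C7 distance of 1.84 Å at the reactant end of the path, and the saddle point has an S5-C7 distance of 2.34 Å at the transition state. The forecast of 2.40 Å for S5-C7 was 0.06 Å too long, which counts as a hit.

How far have the two bonds come in bond order? A word on the scheme is needed here: the charges are IAO charges and the bond orders are of Wiberg's kind, in the IAO basis, at B3LYP-D3(BJ)/def2-SVP. In these terms C8-C6 stands at 43% of its change in bond order at the transition state, and S5-C7 stands at 53% of its change in bond order. As a mean, on average the two forming and breaking bonds stand at 48% of their change in bond order. The four bonds around the ring that only change their order can be read at the same point. The calculation finds a C3-S5 bond order of 1.37 and a C8-C3 bond order of 1.47 on the side of C3. On the side of C9 stand a C7-C9 bond order of 1.45 and a C9-C6 bond order of 1.45. Along the whole way the path has a single stage. As to the place of the saddle point, the blind forecast that the transition state would be central holds: this is a central transition state.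

What remains is the energy, and its convention has to be set down: barriers are counted from the reactant at its lowest located minimum; unless something else is named they are given in electronic energy, in the gas phase, at ωB97M-V/def2-TZVP//B3LYP-D3(BJ)/def2-SVP. Between the two ends the computation yields a -4.2 kcal/mol reaction energy in electronic energy between the separate, relaxed molecules of the two sides at ωB97M-V/def2-TZVP//B3LYP-D3(BJ)/def2-SVP in the gas phase. A continuum changes the climb as follows: going from the gas phase to the SMD (solvation model based on density) continuum model of toluene at B3LYP-D3(BJ)/def2-SVP, in electronic energy, moves the barrier, counted from the reactant at its lowest located minimum, by 0.9 kcal/mol, which counts as about the same. For the polar medium, going from the gas phase to the SMD (solvation model based on density) continuum model of acetonitrile at B3LYP-D3(BJ)/def2-SVP, in electronic energy, lowers the barrier, counted from the reactant at its lowest located minimum, by 1.2 kcal/mol.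

How high, finally, is the barrier? Across the functionals, keeping the structures of the saddle point and of the minima on both sides as B3LYP-D3(BJ)/def2-SVP gave them, the barrier in electronic energy above the reactant at its lowest located minimum in the gas phase is 19.5 kcal/mol at B3LYP-D3(BJ)/def2-SVP, 20.5 kcal/mol at B3LYP/6-31G(d), 24.9 kcal/mol at ωB97X-D/def2-SVP, 26.6 kcal/mol at ωB97X-D/def2-TZVP and 26.1 kcal/mol at ωB97M-V/def2-TZVP. Against the last of these values, the blind forecast of 27.0 kcal/mol for the barrier in electronic energy above the reactant at its lowest located minimum at ωB97M-V/def2-TZVP//B3LYP-D3(BJ)/def2-SVP in the gas phase was 0.9 kcal/mol too high, which counts as a hit.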